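How does the four-membered ring in `FC(F)(F)O[C@H:4]1[CH:7]=[CH:8][O:3]1>>FC(F)(F)O/[CH:4]=[CH:7]/[CH:8]=[O:3]` come open, and what does the opening cost?

Good question, and the place to begin is the list of bonds, read off the drawing atom by atom. O3-C4 breaks. This is the ring bond between the oxygen and the carbon that carries the trifluoromethoxy group. O3-C8 rises to a double bond, and O3 becomes the oxygen of a carbonyl group at C8. C7-C4 rises to a double bond too. C8-C7 drops to a single bond. Check this against the drawing. On the left the ring holds four atoms, O3, C4, C7 and C8, with its one double bond between C7 and C8. On the right a chain runs C4, C7, C8, O3, with a double bond at each end of it and the trifluoromethoxy group still on C4. No new pair of atoms is joined: the sequence of the four atoms stays, and the one link that goes is O3-C4.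

The step drawn here, read from left to right, is a four-electron ring opening of a 2H-oxete.

Now we can walk along the path, and for that we need to say what our energies and bond orders refer to. Barriers are counted from the minimum at the reactant end of the path; unless something else is named they are given in electronic energy, in the gas phase, at B3LYP-D3(BJ)/def2-SVP. The bond orders are of Wiberg's kind, in the IAO basis.

The bond to watch is O3-C4, the ring bond that is lost. At 5% of the stretch of the path in which the bonds change the electronic energy at B3LYP-D3(BJ)/def2-SVP in the gas phase is 5.8 kcal/mol above the minimum at the reactant end of the path, with O3-C4 at 1.58 Å (bond order 0.83).

Where does the transition state lie? The transition state lies at 54% of the stretch of the path in which the bonds change. What does O3-C4 look like at that point? At 54% of the stretch of the path in which the bonds change the electronic energy at B3LYP-D3(BJ)/def2-SVP in the gas phase is 16.5 kcal/mol above the minimum at the reactant end of the path, with O3-C4 at 1.96 Å (bond order 0.48). How far have the bond changes come there? Judged by how far the bond changes have come, the transition state is central. In how many stages do the bonds change? Along the path the bonds change in one stage.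

How high is the saddle point? The climb comes out as a barrier of 16.5 kcal/mol in electronic energy above the minimum at the reactant end of the path at B3LYP-D3(BJ)/def2-SVP in the gas phase. Beside it stands a barrier of 19.5 kcal/mol in electronic energy above the minimum at the reactant end of the path at ωB97M-V/def2-TZVP//B3LYP-D3(BJ)/def2-SVP in the gas phase.

And on the far side of the saddle point, what remains of O3-C4? At 76% of the stretch of the path in which the bonds change the electronic energy at B3LYP-D3(BJ)/def2-SVP in the gas phase is 12.7 kcal/mol above the minimum at the reactant end of the path, with O3-C4 at 2.12 Å (bond order 0.25). The point at 76% of that stretch is not the path's end: its energy stands 40.1 kcal/mol above the minimum at the product end of the path. The step has a -27.4 kcal/mol reaction energy in electronic energy between the minima at the two ends of the path at B3LYP-D3(BJ)/def2-SVP in the gas phase.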